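Which bonds change in the step `[H]/[N:2]=[CH:3]/[C:9]1(N)[CH2:5][C:4]1(C)O>>C/[C:4](O)=[CH:5]\[C:9](N)=[CH:3]/[NH2:2]`, and what barrier does the calculation give for it? The bonds to be made and broken are these: N2-H5 forms, and C5-H5 and C4-C9 break. A class means here the same pattern of bonds that form, break or change their order, between the same elements; its members are steps of two public data sets, computed anew.

The reactant is a cyclopropane whose three ring atoms are C4, C5 and C9. C4 bears a methyl group and a hydroxyl group. C9 bears an amino group and the side chain that starts at C3. C3 carries one hydrogen and is double-bonded to N2, and N2 carries one hydrogen, so the side chain is an imine. C5 is the ring's methylene carbon, with H5 and a second hydrogen. H5 moves from C5 to N2 in the same step in which the ring opens at C4-C9. The methyl group, the hydroxyl group and the amino group stand on reacting atoms, and their own bonds stay as drawn.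

The product is an open-chain diene, with N2 at one end of the chain and the methyl group at the other. C4-C5 rises to a double bond, C9-C3 rises to a double bond, and N2-C3 drops to a single bond. N2 is now an amino group on C3, holding the former H5 and its original hydrogen; C5 holds one hydrogen; C4 keeps its methyl and hydroxyl groups, and C9 its amino group. At the saddle point the reacting atoms H5, N2, C3, C9, C4 and C5 form a ring of six atoms.

Barriers from the minimum at the reactant end of the path, in electronic energy, in the gas phase, on geometries optimised at B3LYP-D3(BJ)/def2-SVP. The barrier of this step: 45.2 kcal/mol at B3LYP/def2-SVP; 44.8 kcal/mol at B3LYP-D3(BJ)/def2-SVP; the move, -0.4 kcal/mol. In its class, 41 steps computed alike, the same change comes to -0.8 kcal/mol in the median and to between -1.3 kcal/mol and -0.3 kcal/mol in eight of ten: this step lies inside that span. For a next step of this class computed alike: add the class's median to the barrier at B3LYP/def2-SVP and allow for 0.5 kcal/mol: in eight of ten or more of these steps the sum lay that near the barrier at B3LYP-D3(BJ)/def2-SVP. This step's own sum, 44.4 kcal/mol, misses its barrier at B3LYP-D3(BJ)/def2-SVP by 0.4 kcal/mol: within the allowance; without the median added the miss is 0.4 kcal/mol; this step is one of the 41 steps counted.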